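A: The forecaster saw the drawn reaction, `C/[N:5]=[C:8](C)/[CH:1]=[C:2](/c1cccc(F)c1)[CH3:6]>>C[NH:5]/[C:8](C)=[CH:1]\[C:2](c1cccc(F)c1)=[CH2:6]`, along with the bonds that change, the level and the medium. It saw no number of the calculation.

B: What can be read off that drawing?

A: On the left, C2 carries the methyl carbon C6 and the fluorophenyl ring. C1 joins C2 to C8, which carries a methyl group and the imine nitrogen N5, and N5 bears a methyl group of its own. H6 starts on C6 and ends on N5.

B: What does the right side look like?

A: There N5 carries the former H6 and its methyl group, C6 is a methylene end on C2, and C8 keeps its methyl group.

B: Which bonds change on the way across?

A: H6-N5 forms and H6-C6 breaks. C6-C2 rises to a double bond, C2-C1 drops to a single bond, C1-C8 rises to a double bond and C8-N5 drops to a single bond.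

B: What is the step called?

A: As drawn, from left to right, this step is a [1,5] sigmatropic shift of hydrogen from a methyl group, cis to the imine carbon and facing the lone pair of nitrogen, to the nitrogen of a 1-azadiene, giving a dienamine.

B: What barrier did the forecaster reason toward, from the structures alone?

A: The forecaster argued that nitrogen as the acceptor would ease the shift against an all-carbon one because its lone pair would help the bridging hydrogen. The forecaster reasoned that the hydrogen would have to span two atoms far apart. The forecaster thought that the tight cyclic arrangement would add an entropic cost to the free-energy barrier.

B: What did it picture for the moving hydrogen?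

A: The forecaster pictured H6 bridging C6 and N5 nearly symmetrically. The forecaster reasoned that H6-N5 would be the shorter of the two because nitrogen-hydrogen bonds would be intrinsically shorter.

B: And the transition state as a whole?

A: The forecaster pictured H6 roughly midway, with the pi system reorganized to a like degree. The forecaster concluded that the transition state would be central.

B: Now the calculation. How high is the climb?

A: For all that comes next, unless something else is named, an energy here is a free energy (low modes after Grimme, 1 M) at ωB97M-V/def2-TZVP on geometries from B3LYP-D3(BJ)/def2-SVP in the gas phase and a barrier is counted from the minimum at the reactant end of the path. In the calculation, on the geometries optimised at B3LYP-D3(BJ)/def2-SVP, the saddle point's and those of the minima on both sides, the barrier in free energy (low modes after Grimme, 1 M) above the minimum at the reactant end of the path in the gas phase comes to 20.2 kcal/mol at B3LYP-D3(BJ)/def2-SVP, 22.0 kcal/mol at B3LYP-D3(BJ)/def2-TZVP, 25.4 kcal/mol at M06-2X/6-31G(d), 23.3 kcal/mol at ωB97X-D/6-311+G(d,p) and 24.3 kcal/mol at ωB97M-V/def2-TZVP. The blind forecast of 31.0 kcal/mol for the barrier in free energy (low modes after Grimme, 1 M) above the minimum at the reactant end of the path at ωB97M-V/def2-TZVP//B3LYP-D3(BJ)/def2-SVP in the gas phase was 6.7 kcal/mol too high.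

B: What separates the two ends of the path?

A: The step comes with a reaction energy of 2.7 kcal/mol at ωB97M-V/def2-TZVP//B3LYP-D3(BJ)/def2-SVP in the gas phase, in free energy (low modes after Grimme, 1 M), between the minima at the two ends of the path.

B: What kind of point carries that barrier?

A: The optimised structure has a single imaginary frequency of 1775i cm-1, and the path has a single stage. H6-N5 makes up 52% of the stretching of the two forming and breaking bonds in the imaginary mode, and H6-C6 makes up 48% of the stretching of the two forming and breaking bonds in the imaginary mode.

B: Where does H6 stand on the carbon side?

A: Along the path the calculation has H6-C6 measuring 1.10 Å at the reactant end of the path and then H6-C6 measuring 1.38 Å at the transition state. The forecast of 1.40 Å for H6-C6 was 0.02 Å too long, which counts as a hit.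

B: And on the nitrogen side?

A: The computed path has H6-N5 measuring 1.32 Å. The forecast of 1.32 Å for H6-N5 was exactly right, which counts as a hit. Then comes H6-N5 measuring 1.02 Å at the product end of the path.

B: What do the atoms around the hydrogen carry?

A: Concerning the bonding and the atoms, the bond orders are of Wiberg's kind, in the IAO basis and the charges are IAO charges, at B3LYP-D3(BJ)/def2-SVP. The migrating atom goes with 0.17 e on H6 at the reactant end of the path and 0.21 e on H6 at the transition state. The carbon that gives it up has -0.40 e on C6 at the reactant end of the path and -0.47 e on C6 at the transition state. The nitrogen that receives it has -0.30 e on N5 at the reactant end of the path and -0.27 e on N5 at the transition state.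

B: How far have the bonds come?

A: The two bonds to the hydrogen show a bond order of 0.44 for H6-N5 and a bond order of 0.45 for H6-C6. Along the chain of heavy atoms stand a bond order of 1.29 for C6-C2 and a bond order of 1.30 for C1-C8. Next come a bond order of 1.44 for C2-C1 and a bond order of 1.51 for C8-N5. H6-N5 stands at 49% of its change in bond order, and H6-C6 stands at 52% of its change in bond order.

B: Where does that leave the transition state as a whole?

A: On average the two forming and breaking bonds stand at 50% of their change in bond order. The blind forecast that the transition state would be central holds: this is a central transition state.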